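The forecaster had before it the two drawn structures, the list of bonds that change, and the method to be applied; it had no geometry and no energy. The reactant is `C/[C:5](NO)=[CH:3]/[NH2:9]`, the product `C[CH:5](NO)[C-:3]=[NH2+:9]`. Read as drawn, C5 carries a methyl group and a hydroxylamino group and is double bonded to C3, which bears H3 and the amino nitrogen N9. In the step H3 moves to the neighbouring carbon: C3-H3 breaks and C5-H3 forms. In the product drawing C3 bears a formal negative charge and N9 a formal positive one. The reacting atoms C3, C5 and H3 close a ring of three atoms at the transition state.

The forecaster reasoned that the product amounts to a carbene carrying an amino group. It reasoned that a carbon-carbon pi bond would be given up for a lone pair on C3, and that donation from N9 would make up for this only in part. The step was therefore expected to cost a good deal of energy. The forecaster thought that the way back from the carbene would need a barrier of its own, and that the forward barrier should be this reverse barrier set on top of the reaction energy. On geometry, the forecaster argued that a step so costly should have a transition state like its product. It expected a late transition state, with C3-H3 stretched a long way and C5-H3 closer to its final length.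

The geometry comes before the energies. For the forming bond the calculation gives C5-H3 measuring 1.35 Å at the transition state, to be set against C5-H3 measuring 1.11 Å at the product end of the path. On this length, the blind forecast of 1.25 Å for C5-H3 at the transition state is 0.10 Å shorter than the calculated value and counts as a hit. For the breaking bond the calculation gives C3-H3 measuring 1.34 Å, against C3-H3 measuring 1.09 Å at the reactant end of the path. On this length, the blind forecast of 1.45 Å for C3-H3 at the transition state is 0.11 Å longer than the calculated value and counts as a hit. The saddle point carries a single imaginary frequency of 1289i cm-1, and within that mode C5-H3 makes up 57% of the stretching of the two forming and breaking bonds in the imaginary mode.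

Lengths alone leave open how the bonding is shared out among the three ring atoms, and here a convention is needed: by bond order is meant the Wiberg bond order in the IAO basis, by charge the IAO charge, at B3LYP-D3(BJ)/def2-SVP. The calculation gives a C5-H3 bond order of 0.44 at the transition state and a C3-H3 bond order of 0.44. The two heavy-atom bonds at C3 show an N9-C3 bond order of 1.33 and a C5-C3 bond order of 1.35. As for progress, on average the two forming and breaking bonds stand at 51% of their change in bond order. On the position of the transition state, the blind forecast that the transition state would be late does not hold: this is a central transition state.

There remains the height of the saddle point. A word on convention: what follows is electronic energy at ωB97M-V/def2-TZVP on geometries from B3LYP-D3(BJ)/def2-SVP in the gas phase wherever nothing else is named, with each barrier counted from the minimum at the reactant end of the path. Between the two ends the calculation gives a 31.0 kcal/mol reaction energy in electronic energy between the minima at the two ends of the path at ωB97M-V/def2-TZVP//B3LYP-D3(BJ)/def2-SVP in the gas phase. For the climb itself it gives a 58.0 kcal/mol barrier in electronic energy above the minimum at the reactant end of the path at ωB97M-V/def2-TZVP//B3LYP-D3(BJ)/def2-SVP in the gas phase. On the barrier, the blind forecast of 68.0 kcal/mol for the barrier in electronic energy above the minimum at the reactant end of the path at ωB97M-V/def2-TZVP//B3LYP-D3(BJ)/def2-SVP in the gas phase lies 10.0 kcal/mol over the calculated value.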